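`C1(OC)C(C)(C(/C(C(C=1C)=O)=C(O)\C=C\c1cccc[c:7]1[CH:1]=[CH2:4])=O)C.C[N:5](C)[CH2:6]`

The question: how high is the barrier of the step below, and how long is C4-C6 at its transition state? The forecaster saw only the structures, the bonds that change, the level and the medium; it saw no calculated number. The reaction as drawn is `C1(OC)C(C)(C(/C(C(C=1C)=O)=C(O)\C=C\c1cccc[c:7]1[CH:1]=[CH2:4])=O)C.C[N:5](C)[CH2:6]>>O=C1C(C(OC)=C(C)C(/C1=C(/C=C/c1[c:7]([CH:1][CH2:4][CH2:6][N:5](C)C)cccc1)O)=O)(C)C`.

In the substrate, C1 carries the methylene carbon C4 through a double bond and is joined to the ring carbon C7. The radical has its unpaired electron on C6, which is bonded to N5. C4-C6 forms and C4-C1 drops to a single bond; in the product the unpaired electron stands on C1. The step is an addition of a carbon radical at the methylene carbon of a vinyl arene.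

The forecaster reasoned that the nitrogen lone pair would donate into the singly occupied orbital on C6. It reasoned that this donation would make the radical strongly nucleophilic but less reactive than a simple alkyl radical. It expected the high-lying orbital of the radical to interact well with the low-lying pi system of the alkene. The forecaster thought the electron-poor enol unit beyond the ring would lower the acceptor orbital and add polar stabilisation. The attack at C4 should meet almost no resistance, and the developing radical at C1 should gain delocalisation. The forecaster concluded that the addition should be clearly exothermic, so the transition state should be early with a long forming bond. It expected a separation typical of stabilised radicals adding to such alkenes.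

For the barrier, the forecaster reasoned that the large polarisable substrate would hold the radical through dispersion and weak hydrogen contacts. It expected part of that binding to be lost at the saddle point, since the radical would have to sit at the vinyl terminus. That loss should raise the effective barrier.

Now the calculation. For what follows, barriers count from the two partners' complex, as gas-phase electronic energy. Geometries and energies were obtained with OrbMol v2, a neural network potential.

For this addition the computation gives a barrier of 4.0 kcal/mol. The blind guess of 7.5 kcal/mol for the barrier lies 3.5 kcal/mol over the calculated value. The barrier counts from a single arrangement and conformer of the partners, and a lower one may exist.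

The two partners carry C4-C1 at 1.33 Å at the path's reactant end, C1-C7 at 1.48 Å at the path's reactant end and N5-C6 at 1.38 Å in the path's first minimum. The same three bonds appear as C4-C1 at 1.36 Å at the saddle point, C1-C7 at 1.46 Å in the transition structure and N5-C6 at 1.37 Å in the transition state. Their final values are C4-C1 at 1.49 Å at the path's end, C1-C7 at 1.40 Å at the path's end and N5-C6 at 1.45 Å at the end of the path. The new bond between the partners appears as C4-C6 at 1.55 Å in the path's last minimum and as C4-C6 at 2.36 Å at the saddle. The guess of 2.31 Å for C4-C6 is 0.05 Å shorter than the calculated value. The potential approximates ωB97M-V with def2-TZVPD.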